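The bonds to be made and broken in `Fc1ccc[c:4]([S@@+:6]([CH2-:3])[CH2:2][CH3:7])c1>>Fc1ccc[c:4]([S:6][CH3:3])c1.[CH2:2]=[CH2:7]` are H7-C3, which forms, and H7-C7 and C2-S6, which break. As drawn, from left to right, this step is an alpha',beta elimination of a free sulfonium ylide over five centres, the ylide carbon taking the beta hydrogen, giving an alkene and a sulfide. The reactant, `[CH2-:3][S@@+:6]([CH2:2][CH3:7])[c:4]1cccc(F)c1`, is overall neutral and carries two formal charges: a positive one on the sulfur S6 and a negative one on the carbon C3. S6 bears three carbon substituents and is drawn as a stereocentre. One substituent is C3, a methylene carbon with two hydrogens. Another is an ethyl group, attached through its methylene carbon C2, whose methyl carbon C7 holds H7 and two further hydrogens. The third is a benzene ring, bonded to S6 through C4, with a fluorine meta to C4. The products are the neutral sulfide `[CH3:3][S:6][c:4]1cccc(F)c1` and ethene, `[CH2:2]=[CH2:7]`. In the sulfide, C3 has become a methyl carbon bearing the former H7, and S6 bears C3 and C4 with no formal charge. In ethene, C7-C2 rises to a double bond. B3LYP-D3(BJ)/def2-SVP, gas phase, for energies, geometries and harmonic frequencies alike; in this class one molecule passes through the saddle point, and both barriers count from the reactant at its lowest located minimum. To the electronic barrier is added the change in zero-point energy, the energy that a molecule's vibrations keep even at absolute zero. A correction of -2.3 kcal/mol leads from this step's barrier of 12.2 kcal/mol in electronic energy to 9.9 kcal/mol with zero-point energy. The class is counted over 62 steps: their median correction is -2.2 kcal/mol, and four in five of them fall between -2.4 kcal/mol and -1.9 kcal/mol; the step told here lies inside that range. The electronic barrier of a further step, lowered by 2.2 kcal/mol, estimates the barrier with zero-point energy; the margin, 0.3 kcal/mol, was enough for at least four in five counted steps. What the median correction gives here, 10.0 kcal/mol, misses the computed 9.9 kcal/mol by 0.1 kcal/mol: inside the margin. On the same geometries the more reliable ωB97M-V/def2-TZVP gives this step an electronic barrier of 20.7 kcal/mol.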